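Given `C[CH:4]=[O:3].C=[C:5](C)[CH:8]=O>>C=[C:5](C)[C@@H:4](C)[O:3][CH:8]=O`, do C5-C4 and C8-O3 have to be made and C5-C8 broken, and what barrier does that step carry?

Yes, those are the bonds. What changes in this step is this: a carbon-carbon bond forms, a carbon-oxygen bond forms, a carbon-carbon bond breaks and a carbon-oxygen double bond becomes a single bond; the class of this step holds steps that start from two molecules, taken from a public data set and computed anew, that share one pattern of such changes with it. In the steps of one class the same bonds change and the same ones share an atom; the members have at most 10 non-hydrogen atoms.

Take the two molecules in turn. The first, `C[CH:4]=[O:3]`, is acetaldehyde: its carbonyl carbon C4 bears a methyl group and a hydrogen and is doubly bonded to O3. The second, `C=[C:5](C)[CH:8]=O`, is methacrolein: C5 is an alkene carbon, doubly bonded to a methylene end, and it bears a methyl group and C8. C8 is the carbon of a formyl group, with its own hydrogen and its own oxygen. Both molecules are neutral as drawn, and C4 and C8 are each carbonyl carbons with one hydrogen. The atoms that have to meet begin in different molecules: C4 in the first and C5 in the second, O3 in the first and C8 in the second.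

At C5, C5-C8 breaks and C5-C4 forms. At O3, C8-O3 forms, and C4-O3 drops to a single bond. At the saddle point C5, C4, O3 and C8 form a ring of four atoms.

The product is `C=[C:5](C)[C@@H:4](C)[O:3][CH:8]=O`, a formate ester. O3 now bridges C4 and C8, C8 bears its hydrogen and its carbonyl oxygen, and C4 is a stereocentre, drawn as one configuration, bearing methyl, hydrogen, O3 and C5.

In this class two molecules meet at the saddle point; its barriers here are measured from the separated molecules, at B3LYP-D3(BJ)/def2-SVP, on that level's own geometries and harmonic frequencies, each gas ideal at 1 atm, 298.15 K. To reach a free energy of activation the electronic barrier is corrected for zero-point energy, for thermal enthalpy and, through minus the temperature times its change, for entropy. This step's barrier goes from 58.5 kcal/mol in electronic energy to 72.7 kcal/mol in free energy: by +14.2 kcal/mol. By itself the entropy term is +14.0 kcal/mol: two molecules that moved freely are one unit at the saddle point, and that motion is now vibration. 72 steps of the class are counted: their median correction is +13.2 kcal/mol, and four of five run from +11.1 kcal/mol to +15.2 kcal/mol; this step's correction lies inside that range. The rule to carry over: electronic barrier plus 13.2 kcal/mol gives the barrier in free energy, within 2.1 kcal/mol for at least four in five counted steps. For this step the sum is 71.7 kcal/mol, the computed barrier 72.7 kcal/mol: a gap of 1.0 kcal/mol, inside the margin.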